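The forecaster thought at once of a methyl group that hops from one atom to another inside a single molecule. I keep that thought and go to the drawing myself.

The reactant is `N/[N:1]=[C:9](/N)[C:7](=O)[CH3:6]`. The product is `N[N:1]([C:9](N)=[C:7]=O)[CH3:6]`. I list what differs. C6-C7 breaks. C6-N1 forms. The methyl carbon C6 is bonded to the carbonyl carbon C7 in the reactant and to N1 in the product. C9 is bonded to both C7 and N1. So the reacting atoms C6, C7, C9 and N1 make a ring of four atoms at the saddle point. C9-C7 rises to a double bond. C9-N1 drops to a single bond.

Now the forecast, step by step. The forecaster reasoned that a methyl carbon would have to bridge two centres with one orbital lobe. It reasoned that the small ring would force both bridging distances to be long. Neither partial bond should then be strong, so the barrier was expected to be high. The forecaster thought that the amino groups and the carbonyl oxygen would temper the cost. The poor overlap was still expected to decide the matter.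

On geometry, the forecaster pictured C6 roughly equidistant from C7 and N1. The breaking bond was expected to be somewhat longer than the forming one, since the forecaster judged a carbon-nitrogen single bond to be intrinsically shorter. The forecaster thought that the product would lie above the reactant. That should pull the transition state toward the product side, but the forecaster held that the near-symmetric bridging would keep it central.

Now the calculation. Geometry comes first. The calculation gives lengths of 2.04 Å for C6-N1 and 2.22 Å for C6-C7 at the transition state.

Next I ask how much bonding sits in those contacts. A word on definitions: bond orders are Wiberg bond orders in the IAO basis and charges are IAO charges, at B3LYP-D3(BJ)/def2-SVP on the data set's geometries. The calculation gives a C6-N1 bond order of 0.48 at the transition state and a C6-C7 bond order of 0.31. The two bonds at C9 come out with a C9-C7 bond order of 1.35 and a C9-N1 bond order of 1.20. On how far each has come: C6-N1 has made 48% of its change in bond order, and C6-C7 has made 69% of its change in bond order. As an average, the two forming and breaking bonds have made 58% of their change in bond order on average.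

Now I need energies, and a convention for them: the level is B3LYP-D3/TZVP in the gas phase and the energies are given in electronic energy, unless something else is named; a barrier is counted from the reactant as the data set optimised it on its own. The energies are the RGD1 data set's own, at B3LYP-D3/TZVP; the set assigned the saddle point to this reaction with a trained classifier and reports no path followed from it at a DFT level; bond orders and charges are ours, at B3LYP-D3(BJ)/def2-SVP on the data set's geometries. The calculation gives a barrier of 96.2 kcal/mol in electronic energy at B3LYP-D3/TZVP in the gas phase (above the reactant as the data set optimised it on its own). Between the two sides it gives a reaction energy of 42.7 kcal/mol in electronic energy at B3LYP-D3/TZVP in the gas phase (between the molecules of the two sides, each as the data set optimised it on its own). For the back reaction it gives a 53.5 kcal/mol reverse barrier in electronic energy at B3LYP-D3/TZVP in the gas phase (above the product as the data set optimised it on its own).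

I go through the guesses one at a time. On the forming bond: the blind forecast of 2.08 Å for C6-N1 at the transition state came out 0.04 Å too long, which counts as a hit. On the breaking bond: the forecast of 2.15 Å for C6-C7 came out 0.07 Å too short, which counts as a hit. On the position of the saddle point: the blind forecast that the transition state would be central holds: the transition state is central. On the barrier: the blind forecast of 61.0 kcal/mol for the barrier in electronic energy at B3LYP-D3/TZVP in the gas phase (above the reactant as the data set optimised it on its own) came out 35.2 kcal/mol too low.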